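Read the drawing before any number: `F[C:7]F.CC[SiH3:8]>>CC[SiH2:8][CH:7](F)F`. Two fluorine atoms sit on C7, and that carbon carries nothing else. Si8 bears an ethyl group and two hydrogens besides H8, the hydrogen that moves. C7-Si8 forms, C7-H8 forms, and Si8-H8 breaks.

As drawn, from left to right, this step is an insertion of a singlet carbene into the Si-H bond of a hydrosilane.

A sceptic wants three things settled here. How high is the barrier of this step? Counted in which kind of energy? Counted from where? Every answer needs a stated convention. The setting, unless another is named: electronic energy, ωB97M-V/def2-TZVP//B3LYP-D3(BJ)/def2-SVP, the gas phase, with a barrier measured from the separated molecules. The calculation assigns the saddle point a barrier of 11.5 kcal/mol at ωB97M-V/def2-TZVP//B3LYP-D3(BJ)/def2-SVP in the gas phase, in electronic energy, above the separated molecules.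

Does that number stay put once the vibrations count? Zero-point energy is the obvious thing to check. The barrier, counted from the separated molecules, rises by 1.2 kcal/mol when electronic energy with zero-point energy takes the place of electronic energy at B3LYP-D3(BJ)/def2-SVP in the gas phase. Enthalpy comes next, with the same question. The barrier, counted from the separated molecules, moves by 0.4 kcal/mol when enthalpy takes the place of electronic energy at B3LYP-D3(BJ)/def2-SVP in the gas phase: the two values count as about the same.

What happens in free energy? The saddle point now carries a barrier of 24.0 kcal/mol at ωB97M-V/def2-TZVP//B3LYP-D3(BJ)/def2-SVP in the gas phase, in free energy (harmonic, 1 atm), above the separated molecules. Which treatment of the soft vibrations lies behind that value? So far it is harmonic throughout. The treatment of low modes after Grimme places the entropy of each vibration between that of a harmonic oscillator and that of a free rotor, closer to the rotor the softer the vibration, while zero-point energy and enthalpy stay harmonic. With that treatment the same saddle point has a barrier of 24.4 kcal/mol at ωB97M-V/def2-TZVP//B3LYP-D3(BJ)/def2-SVP in the gas phase, in free energy (low modes after Grimme, 1 atm), above the separated molecules.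

Which standard state is in use? The harmonic count, with the state changed, brings a barrier of 22.2 kcal/mol at ωB97M-V/def2-TZVP//B3LYP-D3(BJ)/def2-SVP in the gas phase, in free energy (harmonic, 1 M), above the separated molecules. The count with treated low modes brings a barrier of 22.5 kcal/mol at ωB97M-V/def2-TZVP//B3LYP-D3(BJ)/def2-SVP in the gas phase, in free energy (low modes after Grimme, 1 M), above the separated molecules.

All of these start from the separated molecules. Is that the zero to trust? The same saddle point also carries a barrier of 12.8 kcal/mol at ωB97M-V/def2-TZVP//B3LYP-D3(BJ)/def2-SVP in the gas phase, in electronic energy, above the complex of the two partners. The free-energy count from the complex comes to a barrier of 17.6 kcal/mol at ωB97M-V/def2-TZVP//B3LYP-D3(BJ)/def2-SVP in the gas phase, in free energy (harmonic, 1 atm), above the complex of the two partners. With treated low modes the count stands at a barrier of 15.8 kcal/mol at ωB97M-V/def2-TZVP//B3LYP-D3(BJ)/def2-SVP in the gas phase, in free energy (low modes after Grimme, 1 atm), above the complex of the two partners.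

How far apart do the two zeros lie? Counted from the complex of the two partners the barrier in electronic energy at B3LYP-D3(BJ)/def2-SVP in the gas phase is 2.4 kcal/mol higher than counted from the separated molecules. Keep basis-set superposition in mind: with a double-zeta basis, partners that sit close use each other's basis functions, so the complex and the saddle point both come out a few kcal/mol too low relative to the separated molecules.

Where does the step lead? To `CC[SiH2:8][CH:7](F)F`, in which Si8 and the former H8 both stand on C7. The path ends with a -58.3 kcal/mol reaction energy at B3LYP-D3(BJ)/def2-SVP in the gas phase, in electronic energy, between the minima at the two ends of the path. It also carries a -55.5 kcal/mol reaction energy at ωB97M-V/def2-TZVP//B3LYP-D3(BJ)/def2-SVP in the gas phase, in electronic energy, between the minima at the two ends of the path.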